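What sits on the atoms that react? The reaction as drawn is `O=[C:7]1[N:1](CBr)[C:2](=O)[N:9]1CBr>>O=[C:7]=[N:1]CBr.O=[C:2]=[N:9]CBr`. The reactant is a four-membered ring in which carbon and nitrogen alternate. Each of N1 and N9 carries a bromomethyl group, and each of C2 and C7 carries a carbonyl oxygen. N1 and N9 are both bonded to C2 and to C7. On the product side, N1-C2 and C7-N9 are gone: N1-C2 breaks, and C7-N9 breaks. N1-C7 rises to a double bond, and N9-C2 rises to a double bond. Two identical molecules leave, each with its bromomethyl group still on nitrogen.

The step drawn here, read from left to right, is an uncatalysed gas-phase cycloreversion of an isocyanate dimer (a 1,3-diazetidine-2,4-dione).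

The saddle point and the minima on both sides were optimised at B3LYP-D3(BJ)/def2-SVP, and every other level named here is a single point on those structures. So what has to be known? How far does the barrier of this one saddle point differ from level to level, and in which direction does each shift go? Before any number can mean anything, its reference has to be fixed: barriers are counted from the reactant at its lowest located minimum; unless something else is named they are given in electronic energy, in the gas phase, at B3LYP-D3(BJ)/def2-SVP.

Take a change of basis set first: going from B3LYP-D3(BJ)/def2-SVP to B3LYP-D3(BJ)/6-31G(d)//B3LYP-D3(BJ)/def2-SVP, in electronic energy in the gas phase, lowers the barrier, counted from the reactant at its lowest located minimum, by 2.2 kcal/mol. A second basis set is the next thing to test, and going from B3LYP-D3(BJ)/def2-SVP to B3LYP-D3(BJ)/def2-TZVP//B3LYP-D3(BJ)/def2-SVP, in electronic energy in the gas phase, lowers the barrier, counted from the reactant at its lowest located minimum, by 5.2 kcal/mol. Now comes a different functional on the original basis set: going from B3LYP-D3(BJ)/def2-SVP to PBE0-D3(BJ)/def2-SVP//B3LYP-D3(BJ)/def2-SVP, in electronic energy in the gas phase, raises the barrier, counted from the reactant at its lowest located minimum, by 6.1 kcal/mol. Another functional on that basis set remains to be checked, and going from B3LYP-D3(BJ)/def2-SVP to ωB97X-D/def2-SVP//B3LYP-D3(BJ)/def2-SVP, in electronic energy in the gas phase, raises the barrier, counted from the reactant at its lowest located minimum, by 6.9 kcal/mol.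

Those shifts are differences, and they leave the size of the barrier open. How high is it at each level? In the calculation, with the saddle point and the minima on both sides kept as optimised at B3LYP-D3(BJ)/def2-SVP, the barrier in electronic energy above the reactant at its lowest located minimum in the gas phase comes to 39.0 kcal/mol at B3LYP-D3(BJ)/def2-SVP, 36.8 kcal/mol at B3LYP-D3(BJ)/6-31G(d), 33.8 kcal/mol at B3LYP-D3(BJ)/def2-TZVP, 38.0 kcal/mol at M06-2X/def2-TZVP, 45.1 kcal/mol at PBE0-D3(BJ)/def2-SVP and 45.9 kcal/mol at ωB97X-D/def2-SVP.

What about the two ends of the step? How large is the reaction energy at each level? The calculation gives a reaction energy of 19.5 kcal/mol in electronic energy between the separate, relaxed molecules of the two sides at B3LYP-D3(BJ)/def2-SVP in the gas phase. The two basis-set changes bring a reaction energy of 18.6 kcal/mol in electronic energy between the separate, relaxed molecules of the two sides at B3LYP-D3(BJ)/6-31G(d)//B3LYP-D3(BJ)/def2-SVP in the gas phase and a reaction energy of 11.5 kcal/mol in electronic energy between the separate, relaxed molecules of the two sides at B3LYP-D3(BJ)/def2-TZVP//B3LYP-D3(BJ)/def2-SVP in the gas phase. The next two levels bring a reaction energy of 15.4 kcal/mol in electronic energy between the separate, relaxed molecules of the two sides at M06-2X/def2-TZVP//B3LYP-D3(BJ)/def2-SVP in the gas phase and a reaction energy of 27.7 kcal/mol in electronic energy between the separate, relaxed molecules of the two sides at PBE0-D3(BJ)/def2-SVP//B3LYP-D3(BJ)/def2-SVP in the gas phase. The series closes with a reaction energy of 25.0 kcal/mol in electronic energy between the separate, relaxed molecules of the two sides at ωB97X-D/def2-SVP//B3LYP-D3(BJ)/def2-SVP in the gas phase.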